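Begin with the ring of five atoms in which the bonds change, and read it off the drawing: `C1CC[CH:1]=[N+:8]([O-:2])C1.C/[CH:5]=[CH:3]\CC#N>>C[C@@H:5]1[O:2][N:8]2CCCC[C@@H:1]2[C@@H:3]1CC#N`. On the left you have a six-membered ring that holds N8 and C1, with a double bond between them; O2 hangs on N8, with a formal negative charge on O2 and a formal positive charge on N8. Beside it stands the alkene, with a double bond C3-C5, a methyl group on C5 and a cyanomethyl group on C3. What changes? Two bonds form, C1-C3 and O2-C5, and a new five-membered ring closes through C1, N8, O2, C5 and C3. C1-N8 drops to a single bond. C3-C5 drops to a single bond. The step drawn here, read from left to right, is a 1,3-dipolar cycloaddition of a nitrone to an alkene. The saddle point on this path is the endo one, with methyl as the reference group.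

So how high is the barrier? And which barrier do you mean, when one saddle point can be quoted as several different numbers? Which kind of energy, which level, which medium? You need a convention before any number: what follows is electronic energy at ωB97M-V/def2-TZVP on geometries from B3LYP-D3(BJ)/def2-SVP in the gas phase, with each barrier counted from the separated molecules, wherever nothing else is named. On that convention the step has a barrier that comes to 11.6 kcal/mol in electronic energy above the separated molecules at ωB97M-V/def2-TZVP//B3LYP-D3(BJ)/def2-SVP in the gas phase.

Now walk through the kinds of energy. Bring in zero-point energy and you reach a barrier that comes to 13.4 kcal/mol in electronic energy with zero-point energy above the separated molecules at ωB97M-V/def2-TZVP//B3LYP-D3(BJ)/def2-SVP in the gas phase. What does enthalpy give? It gives a barrier that comes to 12.6 kcal/mol in enthalpy above the separated molecules at ωB97M-V/def2-TZVP//B3LYP-D3(BJ)/def2-SVP in the gas phase. The next stop needs a definition: the free energy of activation is the gap in Gibbs energy between the transition state and the reactants, the quantity that enters the rate constant of transition state theory. In free energy, the step faces a barrier that comes to 27.8 kcal/mol in free energy (harmonic, 1 atm) above the separated molecules at ωB97M-V/def2-TZVP//B3LYP-D3(BJ)/def2-SVP in the gas phase. How large is that shift? The barrier, counted from the separated molecules, rises by 16.2 kcal/mol when free energy (harmonic, 1 atm) takes the place of electronic energy at B3LYP-D3(BJ)/def2-SVP in the gas phase. Treat the low modes after Grimme and you have a barrier that comes to 27.8 kcal/mol in free energy (low modes after Grimme, 1 atm) above the separated molecules at ωB97M-V/def2-TZVP//B3LYP-D3(BJ)/def2-SVP in the gas phase. And the standard state? Changing it brings you to a barrier that comes to 25.9 kcal/mol in free energy (harmonic, 1 M) above the separated molecules at ωB97M-V/def2-TZVP//B3LYP-D3(BJ)/def2-SVP in the gas phase. With the low modes treated after Grimme as well, you have a barrier that comes to 25.9 kcal/mol in free energy (low modes after Grimme, 1 M) above the separated molecules at ωB97M-V/def2-TZVP//B3LYP-D3(BJ)/def2-SVP in the gas phase.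

Now hold the geometries fixed and change the method. What does each level give for the same saddle point? The barrier in electronic energy above the separated molecules in the gas phase, always with the saddle point and the minima on both sides as optimised at B3LYP-D3(BJ)/def2-SVP, comes to 5.2 kcal/mol at B3LYP-D3(BJ)/def2-SVP, 17.1 kcal/mol at B3LYP/6-31G(d), 9.8 kcal/mol at PBE0-D3(BJ)/def2-TZVP and 11.6 kcal/mol at ωB97M-V/def2-TZVP. How far do two of these stand from the level of the geometries? From B3LYP-D3(BJ)/def2-SVP to B3LYP/6-31G(d)//B3LYP-D3(BJ)/def2-SVP the barrier, counted from the separated molecules, rises by 11.9 kcal/mol; both barriers are in electronic energy in the gas phase. Alongside it, from B3LYP-D3(BJ)/def2-SVP to PBE0-D3(BJ)/def2-TZVP//B3LYP-D3(BJ)/def2-SVP the barrier, counted from the separated molecules, rises by 4.6 kcal/mol; both barriers are in electronic energy in the gas phase.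

Last comes the medium, with two continuum models for each of two solvents. Going from the gas phase to a conductor-like polarizable continuum model of acetonitrile at B3LYP-D3(BJ)/def2-SVP, in electronic energy, raises the barrier, counted from the separated molecules, by 5.6 kcal/mol. With the second model, going from the gas phase to the SMD (solvation model based on density) continuum model of acetonitrile at B3LYP-D3(BJ)/def2-SVP, in electronic energy, raises the barrier, counted from the separated molecules, by 5.5 kcal/mol. For the other solvent, going from the gas phase to a conductor-like polarizable continuum model of toluene at B3LYP-D3(BJ)/def2-SVP, in electronic energy, raises the barrier, counted from the separated molecules, by 3.1 kcal/mol. With its second model, going from the gas phase to the SMD (solvation model based on density) continuum model of toluene at B3LYP-D3(BJ)/def2-SVP, in electronic energy, raises the barrier, counted from the separated molecules, by 3.9 kcal/mol.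

Where does the step lead? The step has a -15.2 kcal/mol reaction energy in electronic energy between the minima at the two ends of the path at B3LYP-D3(BJ)/def2-SVP in the gas phase. The path also shows a -20.9 kcal/mol reaction energy in electronic energy between the minima at the two ends of the path at ωB97M-V/def2-TZVP//B3LYP-D3(BJ)/def2-SVP in the gas phase.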